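Two bonds have to be made in the step `c1csc([C:8]#[N+:3][O-:2])c1.CCC[CH:6]=[CH2:1]>>CCC[C@@H:6]1[C:8](c2cccs2)=[N:3][O:2][CH2:1]1`: C8-C6 and O2-C1. As drawn, from left to right, this step is a 1,3-dipolar cycloaddition of a nitrile oxide to an alkene. In the drawing, C8 carries the thiophene ring and is triply bonded to N3, and N3 is joined to O2, which bears the negative charge. In the other molecule, C6 carries the propyl chain and is doubly bonded to the methylene end C1. In the same step C6-C1 drops to a single bond and C8-N3 drops to a double bond. The product holds a five-membered ring of C6, C8, N3, O2 and C1, with the thiophene ring still on C8 and the propyl chain still on C6. At the saddle point the reacting atoms form a ring of five atoms.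

This saddle point and the minima on both sides were optimised at B3LYP-D3(BJ)/def2-SVP in gas phase; every other level named here is a single point on those structures. How high is the barrier at the geometry's own level? What do the other levels give for this saddle point? And how far does each of their barriers stand from the first one?

Energies are given in electronic energy at B3LYP-D3(BJ)/def2-SVP in the gas phase and a barrier is counted from the separated molecules, unless something else is named. For the step as drawn, the calculation gives a barrier of 10.1 kcal/mol at B3LYP-D3(BJ)/def2-SVP in the gas phase, in electronic energy, above the separated molecules. The first single point yields a barrier of 12.6 kcal/mol at B3LYP-D3(BJ)/def2-TZVP//B3LYP-D3(BJ)/def2-SVP in the gas phase, in electronic energy, above the separated molecules. The second brings a barrier of 12.3 kcal/mol at PBE0-D3(BJ)/def2-TZVP//B3LYP-D3(BJ)/def2-SVP in the gas phase, in electronic energy, above the separated molecules. The third supplies a barrier of 14.1 kcal/mol at M06-2X/6-31G(d)//B3LYP-D3(BJ)/def2-SVP in the gas phase, in electronic energy, above the separated molecules. The fourth yields a barrier of 15.4 kcal/mol at M06-2X/6-311+G(d,p)//B3LYP-D3(BJ)/def2-SVP in the gas phase, in electronic energy, above the separated molecules. The fifth brings a barrier of 17.7 kcal/mol at M06-2X/def2-TZVP//B3LYP-D3(BJ)/def2-SVP in the gas phase, in electronic energy, above the separated molecules.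

The same structures also give the energy of the whole step. At the geometry's own level the step has a -43.2 kcal/mol reaction energy at B3LYP-D3(BJ)/def2-SVP in the gas phase, in electronic energy, between the separate, relaxed molecules of the two sides. The first single point gives a -38.7 kcal/mol reaction energy at B3LYP-D3(BJ)/def2-TZVP//B3LYP-D3(BJ)/def2-SVP in the gas phase, in electronic energy, between the separate, relaxed molecules of the two sides. The second gives a -47.0 kcal/mol reaction energy at PBE0-D3(BJ)/def2-TZVP//B3LYP-D3(BJ)/def2-SVP in the gas phase, in electronic energy, between the separate, relaxed molecules of the two sides. The third supplies a -53.3 kcal/mol reaction energy at M06-2X/6-31G(d)//B3LYP-D3(BJ)/def2-SVP in the gas phase, in electronic energy, between the separate, relaxed molecules of the two sides. The fourth yields a -48.9 kcal/mol reaction energy at M06-2X/6-311+G(d,p)//B3LYP-D3(BJ)/def2-SVP in the gas phase, in electronic energy, between the separate, relaxed molecules of the two sides. The fifth brings a -46.2 kcal/mol reaction energy at M06-2X/def2-TZVP//B3LYP-D3(BJ)/def2-SVP in the gas phase, in electronic energy, between the separate, relaxed molecules of the two sides.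

Now the distance of each barrier from the one at the geometry's own level, with the levels taken in the same order. To begin with, from B3LYP-D3(BJ)/def2-SVP to B3LYP-D3(BJ)/def2-TZVP//B3LYP-D3(BJ)/def2-SVP the barrier, counted from the separated molecules, rises by 2.5 kcal/mol; both barriers are in electronic energy in the gas phase. Next, from B3LYP-D3(BJ)/def2-SVP to PBE0-D3(BJ)/def2-TZVP//B3LYP-D3(BJ)/def2-SVP the barrier, counted from the separated molecules, rises by 2.2 kcal/mol; both barriers are in electronic energy in the gas phase. For the third single point, from B3LYP-D3(BJ)/def2-SVP to M06-2X/6-31G(d)//B3LYP-D3(BJ)/def2-SVP the barrier, counted from the separated molecules, rises by 4.0 kcal/mol; both barriers are in electronic energy in the gas phase. For the fourth, from B3LYP-D3(BJ)/def2-SVP to M06-2X/6-311+G(d,p)//B3LYP-D3(BJ)/def2-SVP the barrier, counted from the separated molecules, rises by 5.3 kcal/mol; both barriers are in electronic energy in the gas phase. For the fifth, from B3LYP-D3(BJ)/def2-SVP to M06-2X/def2-TZVP//B3LYP-D3(BJ)/def2-SVP the barrier, counted from the separated molecules, rises by 7.6 kcal/mol; both barriers are in electronic energy in the gas phase.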